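At the reactant end of the path every bond is still as drawn on the left. One partner, `Cl[c:6]1nc[cH:7][n:3][n:4]1`, is a six-membered ring with three nitrogen atoms. C6 carries the chlorine atom and C7 a hydrogen atom; they stand opposite each other in the ring, and the neighbouring nitrogen atoms N4 and N3 link them along one side, N4 on C6 and N3 on C7. The other side of the ring holds one nitrogen atom and one carbon atom, and both stay in the new ring. The other partner, `COc1cccc(C[C:1]#[CH:5])c1`, is a terminal alkyne: C5 carries the hydrogen atom, and C1 carries the methylene group that leads to a benzene ring with a methoxy group. The reaction as drawn is `Cl[c:6]1nc[cH:7][n:3][n:4]1.COc1cccc(C[C:1]#[CH:5])c1>>COc1cccc(C[c:1]2[cH:7]cn[c:6](Cl)[cH:5]2)c1.[N:3]#[N:4]`. Two bonds form, C6-C5 and C7-C1, and two break, C6-N4 and N3-C7. A new six-membered ring therefore closes, with the chlorine atom still on C6, and N3 and N4 leave as dinitrogen.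

As drawn, from left to right, this step is a Diels-Alder reaction of a triazine or pyridazine with an alkyne in which dinitrogen leaves in the same kinetic step. From the saddle point the path followed at this level leads down to the aromatic ring and dinitrogen; at the bicyclic adduct's geometry, far below the saddle point, it crosses a nearly flat shelf, falling only a little, without stopping at a minimum: on this path cycloaddition and loss of dinitrogen are one step.

What remains open is the place of the transition state, its height and the sequence of the four bonds. Here the level is B3LYP-D3(BJ)/def2-SVP in the gas phase, energies are told in electronic energy and a barrier is measured from the complex of the two partners, save where something else is named. The bond orders are of Wiberg's kind, in the IAO basis.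

Where does the transition state lie? The transition state is reached at 15% of the stretch of the path in which the bonds change. How high does it stand? The calculation gives a 29.7 kcal/mol barrier at B3LYP-D3(BJ)/def2-SVP in the gas phase, in electronic energy, above the complex of the two partners. Beside this stands a 30.2 kcal/mol barrier at ωB97M-V/def2-TZVP//B3LYP-D3(BJ)/def2-SVP in the gas phase, in electronic energy, above the complex of the two partners. How far have the four bonds come there? At the transition state the four forming and breaking bonds stand, on average, at 21% of their change in bond order; under 40% counts as early and over 60% as late, so it is early; the per cent of the stretch measures something else, the place on the way. Are C6-N4 and N3-C7 matched at the transition state? C6-N4 and N3-C7 are about equally far along at the transition state.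

Along the path the atoms to watch are C6, between C5 and N4, and C7, between C1 and N3. At 25% of the stretch of the path in which the bonds change, the electronic energy at B3LYP-D3(BJ)/def2-SVP in the gas phase is 19.1 kcal/mol above the complex of the two partners, with C6-C5 at 1.88 Å (bond order 0.69), C7-C1 at 1.94 Å (0.65), C6-N4 at 1.44 Å (1.04), N3-C7 at 1.43 Å (1.09).

Do the bonds change together or one after the other? Along the path C6-C5 and C7-C1 change together, and along the path C6-N4 and N3-C7 change together. Which pair changes ahead of the other? Along the path C6-C5 changes before C6-N4, and along the path N3-C7 lags behind C7-C1. Where on the stretch does each bond reach the midpoint of its change? C6-C5 is half changed at 25% of the stretch of the path in which the bonds change, and C7-C1 is half changed at 26% of that stretch. C6-N4 is half changed at 69% of that stretch, and N3-C7 is half changed at 70% of that stretch. The path runs in two stages through a single transition state, with no minimum between them.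

At the next point the bonds to read are C6-N4 and N3-C7. At 99% of the stretch of the path in which the bonds change, the electronic energy at B3LYP-D3(BJ)/def2-SVP in the gas phase is 57.3 kcal/mol below the complex of the two partners, with C6-C5 at 1.42 Å (bond order 1.29), C7-C1 at 1.42 Å (1.30), C6-N4 at 2.33 Å (0.08), N3-C7 at 2.30 Å (0.09). The point at 99% of that stretch is not the path's end: its energy stands 34.9 kcal/mol above the minimum at the product end of the path. The calculation gives a -92.2 kcal/mol reaction energy at B3LYP-D3(BJ)/def2-SVP in the gas phase, in electronic energy, between the minima at the two ends of the path.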